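`C[C:9]1(C)[CH:3]=[C:8](c2ccc(C#N)cc2)[CH:2]=[CH:1][S:4]1`

S4-C9 is the one bond that has to break in `C[C:9]1(C)[CH:3]=[C:8](c2ccc(C#N)cc2)[CH:2]=[CH:1][S:4]1>>C[C:9](C)=[CH:3]/[C:8](c1ccc(C#N)cc1)=[CH:2]\[CH:1]=[S:4]`. The step drawn here, read from left to right, is a six-electron ring opening of a 2H-thiopyran, in which the bond from sulfur to the saturated ring carbon breaks, to an open-chain thiocarbonyl compound with a cis middle double bond.

Does any bond have to be made between atoms that stood apart? The drawing shows none: every other change is one of bond order between atoms already joined.

What does the reactant hold at these atoms? It is a six-membered ring of one sulfur and five carbons, read round as S4, C1, C2, C8, C3, C9. C9 is the saturated ring carbon and bears two methyl groups. C3 and C8 share one ring double bond, and C2 and C1 share the other. C8 bears a phenyl ring with a cyano group at its para position, while C1, C2 and C3 bear one hydrogen each. S4 has its two ring bonds and carries no further group.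

Which bonds change order? C3-C8 drops to a single bond, and C2-C1 drops to a single bond. C9-C3 rises to a double bond, C8-C2 rises to a double bond, and S4-C1 rises to a double bond.

What stands at the two ends of the open chain? S4 is now a terminal sulfur bound to C1 alone, and C9 is an alkene carbon holding its two methyl groups.

One level throughout, B3LYP-D3(BJ)/def2-SVP, gas phase, geometries and harmonic frequencies included; in this class one molecule passes through the saddle point; each barrier is taken from the reactant at its lowest located minimum. Vibrations keep half a quantum each even at absolute zero: the zero-point energy; its change on the way to the saddle point goes into the barrier. This step's barrier goes from 21.7 kcal/mol in electronic energy to 20.4 kcal/mol with zero-point energy: by -1.3 kcal/mol. The class is counted over 53 steps: their median correction is -1.4 kcal/mol, and four in five of them fall between -1.5 kcal/mol and -1.2 kcal/mol; the step told here lies inside that range. To estimate a further step of this class, take 1.4 kcal/mol off its electronic barrier and expect to be within 0.2 kcal/mol, as for at least four in five counted steps. What the median correction gives here, 20.3 kcal/mol, misses the computed 20.4 kcal/mol by 0.1 kcal/mol: inside the margin. This step's electronic barrier is better taken from ωB97M-V/def2-TZVP, which on the same geometries gives 30.3 kcal/mol.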